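I start with the drawing: `O=[C:9]=[C:3](Cl)Cl.CCC[C:8]#[C:4]C(F)(F)F>>CCC[C:8]1=[C:4](C(F)(F)F)[C:3](Cl)(Cl)[C:9]1=O`. Two chlorine atoms sit on C3. An oxygen sits on C9, and C3 is double-bonded to C9. On the other molecule, a trifluoromethyl group sits on C4 and a propyl chain sits on C8. C4 and C8 share a triple bond. The step drawn here, read from left to right, is a [2+2] cycloaddition of a ketene with an alkyne to a cyclobutenone. Partner A is `O=[C:9]=[C:3](Cl)Cl`, which bears C3 and C9, and partner B is `CCC[C:8]#[C:4]C(F)(F)F`, which bears C4 and C8.

Now I read the changes off the drawing. C3-C4 forms. C9-C8 forms. C3-C9 drops to a single bond. C8-C4 is drawn triple on the left and double on the right. The product holds a ring of four carbons, and the oxygen stays outside the ring. I have three questions. Do the two new bonds grow in step? Which partner gives electrons to the other? What does it cost to bend each partner into shape?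

I go to the saddle point. I fix my terms here: the bond orders are of Wiberg's kind, in the IAO basis and the charges are IAO charges, at B3LYP-D3(BJ)/def2-SVP. The optimised structure has lengths of 2.77 Å for C3-C4 and 1.76 Å for C9-C8 at the transition state. Which of the two has come further? At the transition state, C9-C8 is further along than C3-C4. I put figures on that: C9-C8 has covered 51% of the way to its product bond order at the transition state, and C3-C4 has covered 13% of the way to its product bond order. I also note a synchronicity of 0.41 at the transition state. Where does this point lie on the path? The saddle point is early.

Electrons next. I compare the frontier orbitals in both directions. The gap from the HOMO of partner B to the LUMO of partner A at B3LYP-D3(BJ)/def2-SVP, 5.5 eV, is smaller than the gap from the HOMO of partner A to the LUMO of partner B at B3LYP-D3(BJ)/def2-SVP, 6.5 eV. What actually moves at the saddle point? Partner B has given up 0.21 e of charge at the transition state, and partner A has taken up 0.21 e of charge at the transition state.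

Now the height. The setting, unless another is named: electronic energy, PBE0-D3(BJ)/def2-SVP//B3LYP-D3(BJ)/def2-SVP, the gas phase, with a barrier measured from the complex of the two partners. I arrive at a barrier that comes to 19.6 kcal/mol above the complex of the two partners, in electronic energy at PBE0-D3(BJ)/def2-SVP//B3LYP-D3(BJ)/def2-SVP in the gas phase.

Next, the cost of bending. The electronic distortion energy of partner B at B3LYP-D3(BJ)/def2-SVP in the gas phase, 6.8 kcal/mol, is smaller than that of partner A, 26.3 kcal/mol. The 26.3 kcal/mol of electronic energy to distort partner A, the 6.8 kcal/mol of electronic energy to distort partner B and the electronic interaction energy of -18.3 kcal/mol between them add up to the barrier of 14.8 kcal/mol in electronic energy above the separated molecules at B3LYP-D3(BJ)/def2-SVP in the gas phase.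

One question remains: where does the step end? I land at a reaction energy of -59.3 kcal/mol between the minima at the two ends of the path, in electronic energy at PBE0-D3(BJ)/def2-SVP//B3LYP-D3(BJ)/def2-SVP in the gas phase. PBE0-D3(BJ)/def2-SVP puts this step's reaction energy too low: on the same geometries ωB97M-V/def2-TZVP gives -50.4 kcal/mol. ωB97M-V/def2-TZVP also gives this step a barrier of 22.3 kcal/mol above the separated molecules, though it may overshoot there.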